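`CCOC(=O)/[CH:3]=[CH:4]/[O:9][CH2:5][C:2]#[CH:7]>>CCOC(=O)[C@H:3]([CH:7]=[C:2]=[CH2:5])[CH:4]=[O:9]`

`N#Cc1ccc(/[CH:3]=[CH:4]/[O:9][CH2:5][C:2]#[CH:7])cc1>>N#Cc1ccc([C@H:3]([CH:7]=[C:2]=[CH2:5])[CH:4]=[O:9])cc1`

The two reactions drawn here belong to one class: read from left to right, each is a propargyl Claisen-type [3,3]-sigmatropic rearrangement to an allene.

Both reactants contain the same reacting chain of six atoms, C3, C4, O9, C5, C2 and C7. The terminal alkyne C2-C7 is attached through C2 to the methylene carbon C5, and C5 is joined through the ether oxygen O9 to C4, the carbon of an alkene whose other carbon is C3. Each molecule is therefore a propargyl vinyl ether. In both reactions, C3-C7 forms between the alkene carbon and the terminal alkyne carbon, and O9-C5 breaks. In the same step, C4-O9 rises to a double bond, C5-C2 rises to a double bond, C3-C4 drops to a single bond, and C2-C7 changes from a triple to a double bond. The one group that is changed sits directly on C3, an atom that gains a bond. In the ethoxycarbonyl member it is an ethyl ester group attached through its carbonyl carbon. In the 4-cyanophenyl member it is a benzene ring bearing a cyano group para to C3. Each product is an aldehyde with C4 as its carbonyl carbon and O9 as its oxygen. In each, C3 is a stereocentre bearing one hydrogen, the aldehyde group, the changed group and an allene chain of C7, C2 and the terminal methylene carbon C5.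

The zero of both barriers is the reactant at its lowest located minimum; the numbers compared are electronic energies at B3LYP-D3(BJ)/def2-SVP; the energies in both media rest on the geometries optimised in the gas phase; at 1.0 kcal/mol or less a gap counts as too close to call.

The ethoxycarbonyl member's barrier stands at 30.2 kcal/mol and the 4-cyanophenyl member's at 27.4 kcal/mol in the gas phase: the 4-cyanophenyl member has the lower one, by 2.8 kcal/mol.

The ethoxycarbonyl member comes to a barrier of 30.6 kcal/mol in a conductor-like polarizable continuum model of acetonitrile, the 4-cyanophenyl member to one of 28.4 kcal/mol: the two lie 2.2 kcal/mol apart, and the 4-cyanophenyl member has the lower barrier.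

With the change of medium the ethoxycarbonyl member's barrier moves by +0.4 kcal/mol and the 4-cyanophenyl member's by +1.0 kcal/mol; taken as the 4-cyanophenyl member's barrier less the ethoxycarbonyl member's, the gap is -2.8 kcal/mol in the gas phase and -2.2 kcal/mol in the conductor-like model of acetonitrile, a move of 0.6 kcal/mol.

With 79 pairs of 54 reactions of this class counted, the sizes of the moves have these medians: 0.5 kcal/mol for a barrier, 0.4 kcal/mol for a gap; for eight of ten gaps the move is 0.7 kcal/mol or less; 64 of the pairs have a gap that is called in the gas phase: in the conductor-like model of acetonitrile the order is kept in 62 of these, turned round in none and too close to call in 2; this pair is one of those counted.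

When a further pair of the class is taken up, the gap in the gas phase carries over to the conductor-like model of acetonitrile as it is, within 0.7 kcal/mol in eight cases of ten; against a gap's 0.4 kcal/mol, a barrier's own median move is 0.5 kcal/mol: more, but not twice as much; none of these numbers says how accurate the continuum model is.

The gap of this pair moves by 0.6 kcal/mol, which lies within the 0.7 kcal/mol of eight in ten; and the order stands: the lower barrier is the 4-cyanophenyl member's in the gas phase and in the conductor-like model of acetonitrile.

How often such an estimate holds was counted on some computed cases of the class; for further cases it may hold less often.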